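The groups at the reacting atoms can be read off the reactant, `FC(F)(F)O[CH2:4][C:7]([CH:2]=[N+:5]=[N-:1])=[O:6]`. C7 is a ketone carbon: it is doubly bonded to O6 and singly bonded to C2 and C4. C2 is the diazo carbon. It bears one hydrogen and is doubly bonded to N5, and N5 is doubly bonded to the terminal atom N1. As drawn, N5 carries a formal positive charge and N1 a formal negative charge. C4 is a methylene carbon next to the ketone. Besides C7, it bears two hydrogens and the oxygen of a trifluoromethoxy group, whose carbon holds three fluorine atoms. The chain of reacting carbons therefore has the diazo group at one end, the ketone carbon in the middle and the trifluoromethoxy group on the methylene carbon at the other end. The reaction as drawn is `FC(F)(F)O[CH2:4][C:7]([CH:2]=[N+:5]=[N-:1])=[O:6]>>[N:1]#[N:5].FC(F)(F)O[CH2:4][CH:2]=[C:7]=[O:6]`. As drawn, from left to right, this step is a Wolff rearrangement.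

One molecule stands on the left and two on the right: dinitrogen, `[N:1]#[N:5]`, and the ketene, `FC(F)(F)O[CH2:4][CH:2]=[C:7]=[O:6]`. Neither the reactant nor the products contain a ring. One bond forms, C4-C2. Two bonds break, C4-C7 and C2-N5. The methylene carbon C4 thus moves from C7 to C2 and takes its two hydrogens and the trifluoromethoxy group with it. The bonds of that group appear unchanged on both sides of the drawing, and C2 still bears its one hydrogen in the ketene. C7 stands between C4 and C2 in the reactant, whereas C2 stands between C4 and C7 in the ketene. C7-C2 rises to a double bond. N5-N1 is drawn double in the reactant and triple in dinitrogen, which consists of exactly these two atoms. C7 ends with two double bonds as drawn, one to C2 and one to O6. Both products are drawn neutral, and the formal charges of the diazo group appear on neither. All of these changes belong to the same step, which runs from the one reactant to the two products.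

At B3LYP-D3(BJ)/def2-SVP in the gas phase: electronic energies, counted from the minimum at the reactant end of the path; a bond's progress is the share made of its change in Wiberg bond order between the path's two ends. The step has a barrier of 49.0 kcal/mol and a reaction energy of -25.3 kcal/mol. At the saddle point C4-C2 measures 2.21 Å (bond order 0.19), C4-C7 measures 1.64 Å (bond order 0.74) and C2-N5 measures 2.12 Å (bond order 0.25). There the three forming and breaking bonds have come 41% of their way on the mean; in its class, 90 steps computed alike, the median is 40% and eight of ten lie between 39% and 41%: this step lies at the upper edge of that span. Cut in two at their median reaction energy, -23.2 kcal/mol, these steps part so: the more downhill half has its saddle points at a median of 40%, the other half at 40%: in this class the two halves do not part clearly; this step is of the more downhill half. Its class beside two others computed alike, in the order of their median reaction energies; each gives that median and the median of how far the bonds have come at the saddle points: a 1,3-dipolar cycloaddition of a nitrile ylide to an alkyne, 46 steps: -91.5 kcal/mol, 16%; this step's class, 90 steps: -23.2 kcal/mol, 40%; a cheletropic loss of carbon monoxide from a cyclic ketone to a diene, 333 steps: +28.4 kcal/mol, 58%. B3LYP-D3(BJ)/def2-SVP puts this step's barrier too high: on the same geometries ωB97M-V/def2-TZVP gives 40.5 kcal/mol. For steps of this kind ωB97M-V/def2-TZVP puts the reaction energy about 10 kcal/mol lower than B3LYP-D3(BJ)/def2-SVP does, which would make it about -35 kcal/mol for this step. At ωB97M-V/def2-TZVP the median reaction energy for this step's class would be about -33 kcal/mol in place of -23.2 kcal/mol.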